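The first partner, `C=[N:9][C:5](=O)C(C)(C)O`, is an acyl imine. Its carbonyl carbon C5 carries the carbonyl oxygen, a quaternary carbon that bears two methyl groups and a hydroxyl group, and the nitrogen N9. That nitrogen is in turn doubly bonded to a terminal methylene group and has no hydrogen of its own. The second partner is dihydrogen, `[H][H]`, whose two atoms are Ha and Hb. The products are the parent imine `C=[NH:9]` and the hydroxy aldehyde `CC(C)(O)[CH:5]=O`. Reading one side against the other, four bonds are involved. C5-N9 breaks and Ha-Hb breaks; C5-Ha forms and N9-Hb forms. The methylene group, the carbonyl oxygen and the hydroxyl-bearing carbon keep their connections as drawn. The four reacting atoms C5, N9, Hb and Ha close a ring of four atoms at the transition state.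

Three questions are open. Where along the bond changes does the transition state lie? How high is it? Do the four bonds change side by side, or one after another?

Two conventions are needed for the answers: by bond order is meant the Wiberg bond order in the IAO basis, by charge the IAO charge, and energies are given in electronic energy at B3LYP-D3(BJ)/def2-SVP in the gas phase, unless something else is named, and a barrier is counted from the complex of the two partners.

The place to look at is the top of the path, and there the two hydrogens and the acyl link to nitrogen deserve attention in turn. In the calculation, 25% into the stretch of the path in which the bonds change, the electronic energy at B3LYP-D3(BJ)/def2-SVP in the gas phase stands at 53.1 kcal/mol above the complex of the two partners; C5-Ha is 1.81 Å long (bond order 0.24), N9-Hb is 1.15 Å long (0.61), Ha-Hb is 1.22 Å long (0.25), C5-N9 is 1.49 Å long (0.89). On the place of the saddle point, the transition state comes at 25% of the stretch of the path in which the bonds change. The calculation gives a barrier of 53.1 kcal/mol in electronic energy above the complex of the two partners at B3LYP-D3(BJ)/def2-SVP in the gas phase. A single-point energy on the same geometry yields a barrier of 58.7 kcal/mol in electronic energy above the complex of the two partners at ωB97M-V/def2-TZVP//B3LYP-D3(BJ)/def2-SVP in the gas phase. Within the ring of four atoms the bonds can be taken in pairs, and Ha-Hb is further along than C5-N9 at the transition state. On the nitrogen side, N9-Hb is further along than C5-N9 at the transition state.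

The next bond to watch is the one that holds the two product fragments to each other, C5-N9. How long is it, and what bond order does it keep, on the way to the products? The computed path shows that 76% into the stretch of the path in which the bonds change, the electronic energy at B3LYP-D3(BJ)/def2-SVP in the gas phase stands at 6.8 kcal/mol above the complex of the two partners; C5-Ha is 1.12 Å long (bond order 0.88), N9-Hb is 1.02 Å long (0.89), Ha-Hb is 2.61 Å long (0.00), C5-N9 is 1.80 Å long (0.48).

The remaining question concerns the sequence of the changes. A convenient marker for each bond is the place on the path where its change is at the midpoint. For dihydrogen, Ha-Hb is half changed at 20% of the stretch of the path in which the bonds change. For the link between the acyl carbon and the nitrogen, C5-N9 is half changed at 68% of that stretch. As for the order of these two, along the path C5-N9 lags behind Ha-Hb.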